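Bonds to make in `CC[C:3](=[CH2:9])[CH:1]=[O:7].C1[CH:8]=[CH:4]1>>CC[C:3]1=[CH:1][O:7][C@H:4]2C[C@H:8]2[CH2:9]1`: C9-C8 and O7-C4, two new ones. As drawn, from left to right, this step is a hetero-Diels-Alder reaction of a heterodiene with an alkene. Left molecule: an enal, the heterodiene, with its four-atom chain O7, C1, C3, C9. O7 is the carbonyl oxygen, double-bonded to C1. C1 is the aldehyde carbon and carries one hydrogen. C3 is the branching carbon: it holds C1, an ethyl group and the double bond to C9. C9 is a bare methylene end with two hydrogens. Right molecule: cyclopropene, the alkene. C8 and C4 are its two double-bonded carbons, each with one hydrogen, and the third ring atom is an unlabelled methylene carbon joined to both. Nothing breaks outright in this step; the remaining bookkeeping is changes of order. C9-C3 drops to a single bond. C1-O7 drops to a single bond. C8-C4 drops to a single bond. C3-C1 rises to a double bond. At the saddle point the six reacting atoms form a ring, running C3, C9, C8, C4, O7, C1, and the arrangement is endo. New in the product: a six-membered ring with one oxygen in it, fused to the three-membered ring at C8 and C4. C3 and C1 now share the ring double bond, with the ethyl group on C3. C3, C1 and O7 make up an enol ether. C4 bears O7, and C8 bears C9. Both are stereocentres, as drawn. Counted from the separated molecules: electronic energies, gas phase, geometries from B3LYP-D3(BJ)/def2-SVP throughout. At M06-2X/def2-TZVP this step's barrier is 14.6 kcal/mol, at ωB97M-V/def2-TZVP 14.5 kcal/mol: a move by -0.1 kcal/mol. Of its class 153 steps are computed alike: for them that move has a median of +0.4 kcal/mol, and eight of ten lie between 0.0 kcal/mol and +0.8 kcal/mol: this step lies under the lower end of that span. A small median move, +0.4 kcal/mol: on a next step of this class computed alike allow for 0.4 kcal/mol around the barrier at M06-2X/def2-TZVP with the median added: so near the sum came to the barrier at ωB97M-V/def2-TZVP in eight of ten or more of these steps. For this step the sum did not come within the allowance: 15.0 kcal/mol, 0.5 kcal/mol from its barrier at ωB97M-V/def2-TZVP.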